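Notes to self on the ring opening `CN1C[C:1]2(C)[CH:8]=[N:7][CH:6]12>>CN1C[C:1](C)=[CH:8][N:7]=[CH:6]1`.

Start with what the drawing shows. The reactant `CN1C[C:1]2(C)[CH:8]=[N:7][CH:6]12` has two four-membered rings that share the bond C1-C6. C1 is a quaternary carbon: it carries a methyl group, a methylene that leads on to the methylated ring nitrogen, the imine carbon C8 and C6. C6 carries one hydrogen and sits between two nitrogens, the methylated one and the imine nitrogen N7. The ring of reacting atoms is C1, C8, N7 and C6, four atoms. In the product `CN1C[C:1](C)=[CH:8][N:7]=[CH:6]1` there is a single six-membered ring. To get there, C1-C6 breaks, C1-C8 rises to a double bond, C8-N7 drops to a single bond and C6-N7 rises to a double bond.

What would one expect from the structures alone? The forecaster reasoned that C6 could take on iminium-like character with help from the lone pair of the methylated nitrogen. It thought that C1 could take up the electron pair next to the imine. The forecaster argued that this push-pull arrangement should bring the barrier down, and it weighed that against the cost that cleaving a carbon-carbon single bond inside a cage should have. The forecaster judged the driving force to be very large, so it expected an early transition state. Because only one bond breaks, the forecaster thought that the electronic reshuffling would go along with it continuously, so the path should show no intermediate.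

Now walk the path. Conventions for everything below: what follows is electronic energy at B3LYP-D3(BJ)/def2-SVP in the gas phase wherever nothing else is named, with each barrier counted from the minimum at the reactant end of the path; the bond orders are of Wiberg's kind, in the IAO basis and the charges are IAO charges.

The thing to watch is the shared bond of the two rings. Near the start of the stretch, at 22% of the stretch of the path in which the bonds change the electronic energy at B3LYP-D3(BJ)/def2-SVP in the gas phase is 13.2 kcal/mol above the minimum at the reactant end of the path, with C1-C6 at 1.75 Å (bond order 0.84).

Next, look at the same bond at the top of the profile, where at 65% of that stretch the energy is 21.9 kcal/mol, with C1-C6 at 2.05 Å (bond order 0.49). Where is the saddle point? The calculation puts it right there: the transition state lies at 65% of the stretch of the path in which the bonds change. On the position: the blind forecast that the transition state would be early does not hold: judged by how far the bond changes have come, the transition state is central.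

How high is the climb? The calculation gives a 21.9 kcal/mol barrier in electronic energy above the minimum at the reactant end of the path at B3LYP-D3(BJ)/def2-SVP in the gas phase. A single point on the same geometry gives a 25.0 kcal/mol barrier in electronic energy above the minimum at the reactant end of the path at ωB97M-V/def2-TZVP//B3LYP-D3(BJ)/def2-SVP in the gas phase. On the height: the blind forecast of 25.0 kcal/mol for the barrier in electronic energy above the minimum at the reactant end of the path at B3LYP-D3(BJ)/def2-SVP in the gas phase lies 3.1 kcal/mol over the calculated value.

On the shape of the path: the blind forecast that the path would run in one stage holds: the path runs in one stage.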